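`C[c:6]1[n:3][n:8][cH:4][n:11][n:2]1.COB(OC)[C:9]#[CH:10]>>COB(OC)[C:9]1=[CH:10][C@:6]2(C)[N:3]=[N:8][C@H:4]1[N:11]=[N:2]2`

`C[c:6]1[n:3][n:8][cH:4][n:11][n:2]1.CC(C)(C)[C:9]#[CH:10]>>CC(C)(C)[C:9]1=[CH:10][C@@:6]2(C)[N:3]=[N:8][C@@H:4]1[N:11]=[N:2]2`

As drawn, from left to right, either reaction is a Diels-Alder reaction of an azine with an alkyne.

One group is all that changes between the two structures: on C9 of the alkyne, the dimethoxyboryl member carries a boron with two methoxy groups, and the tert-butyl member carries a carbon with three methyl groups. The azine is the same in both: a methyl tetrazine, a six-membered ring of four nitrogens and two carbons. Its methyl group sits on C6 and its hydrogen on C4. The other alkyne carbon, C10, carries a hydrogen in both members. Two bonds form, C6-C10 and C4-C9, and no bond breaks. The changed group therefore sits directly on an atom that gains a bond, and it stays on C9 in the product. Around the azine ring, C6-N2, C6-N3, N8-C4 and N11-C4 drop to single bonds, and N2-N11 and N3-N8 rise to double bonds. The triple bond C10-C9 ends as a double bond. Each product is a bicyclic compound with bridgeheads C6 and C4, linked by three two-atom bridges: N3-N8, N2-N11 and C9-C10.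

Each structure is the one optimised at B3LYP-D3(BJ)/def2-SVP, whatever the level of its energy; no lower barrier is named where the two lie within 1.0 kcal/mol; either member's barrier starts from the separated molecules; electronic energy and the gas phase apply to every barrier here.

The dimethoxyboryl member comes to a barrier of 20.7 kcal/mol at B3LYP/def2-SVP, the tert-butyl member to one of 23.6 kcal/mol: the two lie 2.9 kcal/mol apart, and the dimethoxyboryl member has the lower barrier.

At B3LYP-D3(BJ)/def2-SVP one finds a barrier of 11.1 kcal/mol for the dimethoxyboryl member and of 13.6 kcal/mol for the tert-butyl member: the dimethoxyboryl member has the lower barrier, by 2.5 kcal/mol.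

The change from B3LYP/def2-SVP to B3LYP-D3(BJ)/def2-SVP moves the dimethoxyboryl member's barrier by -9.6 kcal/mol and the tert-butyl member's by -10.0 kcal/mol; with its sign, as the tert-butyl member's barrier less the dimethoxyboryl member's, the gap reads +2.9 kcal/mol and then +2.5 kcal/mol: a move of 0.4 kcal/mol.

Taking the counted pairs of the class together, 50 pairs of 50 reactions, the same change of level moves a barrier by 8.0 kcal/mol in the median and a pair's gap by 0.9 kcal/mol, sizes without sign; eight of ten gaps move by 1.2 kcal/mol or less; among the 28 pairs with a called gap at B3LYP/def2-SVP the order is the same at B3LYP-D3(BJ)/def2-SVP for 15, the other way round for none and too close to call for 13; this pair is among those counted.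

For a further pair of this class, the gap at B3LYP-D3(BJ)/def2-SVP is estimated as the gap at B3LYP/def2-SVP, plus or minus 1.2 kcal/mol in eight cases of ten; the barriers themselves move at least twice as far: 8.0 kcal/mol in the median against 0.9 kcal/mol; none of these numbers says how accurate either level is.

The gap of this pair moves by 0.4 kcal/mol, which lies within the 1.2 kcal/mol that covers eight cases of ten; the pair's order holds: the dimethoxyboryl member has the lower barrier at B3LYP/def2-SVP and at B3LYP-D3(BJ)/def2-SVP.

How often such an estimate holds was counted on some computed cases of the class; for further cases it may hold less often.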